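Student: How high is the barrier for `C[C-:1]=[N+:8]=[C:6](C)O.C[CH3:2]>>C/[CH:1]=[N:8]/[C:6](C)(O)[CH2:2]C`, and what does its saddle point look like?

Tutor: At first sight of the structures, the forecaster pictured an insertion of the carbene type, spread over two atoms. Before following that thought, let us name the molecules and read the drawing together. Partner A is `C[C-:1]=[N+:8]=[C:6](C)O`, which bears C1, C6 and N8, and partner B is `C[CH3:2]`, which bears C2 and H2. In partner A, C1 carries a methyl group and is joined to N8. N8 is joined in turn to C6, which carries a methyl group and a hydroxyl group. In the product the former H2 is bonded to C1 and C2 is bonded to C6, so C1-H2 and C6-C2 form and C2-H2 breaks. C6-N8 drops to a single bond.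

Now back to the forecaster's reasoning. The forecaster reasoned that ethane would offer no activation at all. It expected the carbon-hydrogen bond of ethane to be strong and non-polar. It also expected the primary carbon to be poorly stabilised with either sign of charge. The forecaster thought the hydroxyl group would make C6 less electrophilic. In the forecaster's view the methyl group on C1 would slightly reduce that carbon's ability to accept the hydrogen. The forecaster concluded that the barrier should stand well above those of activated substrates.

The same reasoning went on to the geometry. The forecaster expected the carbon-hydrogen bond of ethane to be strongly stretched at the saddle point but still unbroken. It reasoned that C6-C2 would still be long, since bonding between two carbons should trail the motion of the hydrogen. The forecaster argued that the large exothermicity of turning a dipole into a closed-shell imine would speak against a very late structure, and that the transition state should be central.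

Now to the calculation, and we begin with the energies. Barriers are counted from the complex of the two partners; unless something else is named they are given in electronic energy, in the gas phase, at ωB97M-V/def2-TZVP//B3LYP-D3(BJ)/def2-SVP. Between the two ends of the path lies a -49.0 kcal/mol reaction energy in electronic energy between the minima at the two ends of the path at ωB97M-V/def2-TZVP//B3LYP-D3(BJ)/def2-SVP in the gas phase. To see what the climb is made of, we can split it into its parts. The split opens with an electronic distortion energy of partner A of 24.8 kcal/mol at B3LYP-D3(BJ)/def2-SVP in the gas phase. Next comes an electronic distortion energy of partner B of 30.2 kcal/mol at B3LYP-D3(BJ)/def2-SVP in the gas phase. Against these stands an electronic interaction energy of -27.7 kcal/mol between the two distorted partners at the transition state at B3LYP-D3(BJ)/def2-SVP in the gas phase. The 24.8 kcal/mol of electronic energy to distort partner A, the 30.2 kcal/mol of electronic energy to distort partner B and the electronic interaction energy of -27.7 kcal/mol between them add up to the barrier of 27.3 kcal/mol in electronic energy above the separated molecules at B3LYP-D3(BJ)/def2-SVP in the gas phase. The height you asked about is a barrier in electronic energy above the complex of the two partners at ωB97M-V/def2-TZVP//B3LYP-D3(BJ)/def2-SVP in the gas phase that comes to 33.8 kcal/mol. The blind forecast of 38.0 kcal/mol for the barrier in electronic energy above the complex of the two partners at ωB97M-V/def2-TZVP//B3LYP-D3(BJ)/def2-SVP in the gas phase came out 4.2 kcal/mol too high.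

Let us turn from the energy to the atoms themselves. The path runs in one stage, and its saddle point carries a single imaginary frequency of 1531i cm-1.

Take C2-H2, the bond that breaks. The calculation has C2-H2 measuring 1.10 Å at the reactant end of the path, and then C2-H2 measuring 1.40 Å at the transition state. The forecast of 1.35 Å for C2-H2 came out 0.05 Å too short, which counts as a hit.

Turn now to C6-C2, the new carbon-carbon bond. The path has C6-C2 measuring 1.54 Å at the product end of the path, and beside it stands C6-C2 measuring 2.47 Å at the transition state. The forecast of 2.30 Å for C6-C2 came out 0.17 Å too short.

C1-H2 forms in the same step. The optimised structures give C1-H2 measuring 1.39 Å, and then C1-H2 measuring 1.11 Å at the product end of the path.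

What does the motion across the saddle point involve? Of the stretching of the three forming and breaking bonds in the imaginary mode, C1-H2 makes up 44%. For the remaining two bonds, of the stretching of the three forming and breaking bonds in the imaginary mode, C2-H2 makes up 56%, and of the stretching of the three forming and breaking bonds in the imaginary mode, C6-C2 makes up 0%.

Lengths are one measure, and bond orders and charges are another. Charges are IAO charges and bond orders are Wiberg bond orders in the IAO basis, at B3LYP-D3(BJ)/def2-SVP. At the saddle point we find a C2-H2 bond order of 0.47 at the transition state, along with a C6-N8 bond order of 1.30. The bond order of C6-C2 at the transition state, 0.28, is smaller than that of C1-H2, 0.48. Charge moves between the partners as well: partner A has given up 0.12 e of charge at the transition state, and partner B has taken up 0.12 e of charge at the transition state.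

That leaves the question of how far each bond has come. C1-H2 has covered 51% of the way to its product bond order at the transition state, and C2-H2 has covered 51% of the way to its product bond order. For the carbon-carbon bond, C6-C2 has covered 29% of the way to its product bond order. On average the three forming and breaking bonds stand at 44% of their change in bond order. On the look of the transition state as a whole, the blind forecast that the transition state would be central holds: the saddle point is central.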